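`C/[N:8]=[C:4](C)/[C:3](C)=[CH:2]/O`

A methyl group sits on each of N8, C4 and C3, and C2 carries a hydroxyl group and one hydrogen, in the reaction as drawn: `C/[N:8]=[C:4](C)/[C:3](C)=[CH:2]/O>>C[N:8]1[C:4](C)=[C:3](C)[CH:2]1O`. In this step a carbon-nitrogen bond forms, a carbon-carbon single bond becomes a double bond, a carbon-carbon double bond becomes a single bond and a carbon-nitrogen double bond becomes a single bond; the steps of its class, steps that start from one molecule, taken from a public data set and computed anew, all share this pattern of bonds between the same elements. The sorting looks at the changing bonds and at which of them share an atom, at nothing beyond in the molecule; the members hold up to 9 non-hydrogen atoms.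

Read along the chain, the starting material is an imine and an enol joined end to end: N8 is double-bonded to C4, C4 is single-bonded to C3, and C3 is double-bonded to C2. The oxygen of the hydroxyl group hangs on C2, the opposite end of the chain from N8. The starting material has no ring: N8 and C2 are the two open ends of the chain, with no bond between them. The step joins those two ends. One molecule goes in and one comes out, an isomer of the starting material. C2-N8 forms as the new bond. C3-C2 drops to a single bond, C4-N8 drops to a single bond, and C4-C3 rises to a double bond. At the saddle point N8, C4, C3 and C2 form a ring of four atoms. The product is cyclic, with its one double bond between C4 and C3. N8 now bears three single bonds, C2 now bears the hydroxyl group and the nitrogen on one carbon, and C4 and C3 each bear a methyl group on the new double bond.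

Both barriers count from the minimum at the reactant end of the path, at B3LYP-D3(BJ)/def2-SVP in the gas phase, with geometries and harmonic frequencies of that level; in this class one molecule passes through the saddle point. A barrier with zero-point energy is the electronic barrier plus the change in the energy that vibrations retain at absolute zero. This step has an electronic barrier of 32.3 kcal/mol; with zero-point energy it stands at 31.5 kcal/mol: a correction of -0.8 kcal/mol. Among 212 steps of this class the correction runs from -2.0 kcal/mol to -0.8 kcal/mol in four cases of five, with -1.3 kcal/mol as its median; the step told here lies at the upper end of that range. To estimate a further step of this class, take 1.3 kcal/mol off its electronic barrier and expect to be within 0.7 kcal/mol, as for at least four in five counted steps. For this step the median correction gives 31.0 kcal/mol, the computed barrier 31.5 kcal/mol: a gap of 0.5 kcal/mol, inside the margin.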